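`COC[N:6]=[N+:1]=[N-:9].C/[CH:4]=[CH:3]\[N+](=O)[O-]>>COC[N:6]1[N:1]=[N:9][C@H:3]([N+](=O)[O-])[C@@H:4]1C`

`C=C[N:6]=[N+:1]=[N-:9].C/[CH:4]=[CH:3]\[N+](=O)[O-]>>C=C[N:6]1[N:1]=[N:9][C@@H:3]([N+](=O)[O-])[C@H:4]1C`

The two reactions shown share their class: either one, taken from left to right as drawn, is a 1,3-dipolar cycloaddition of an azide to an alkene.

Same in both: the alkene, with a nitro group on C3 and a methyl group on C4, and the azide chain N6, N1, N9. Left-hand side of the methoxymethyl member: its azide plus that alkene, two separate molecules. Left-hand side of the vinyl member: likewise, with its own azide. The right-hand side of either member is one molecule, with a ring of five atoms: N6, N1, N9, C3, C4. Two bonds are new on the right, N6-C4 and N9-C3, and they join the two end nitrogens of the azide to the two alkene carbons. N6 is bonded to the methyl-bearing C4, N9 to the nitro-bearing C3. No link between two atoms is gone, but C4-C3 drops to a single bond and, as drawn, N6-N1 drops to a single bond. The formal plus on N1 and the formal minus on N9 are gone as well. Now the one change: the methoxymethyl member carries a methoxymethyl group on N6, the vinyl member a vinyl group. On both sides that group sits directly on an atom whose bonds change: on the azide end at left, on the ring nitrogen bonded to C4 and N1 at right.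

What is compared throughout is the electronic reaction energy in the gas phase; the four numbers rest on the structures optimised at B3LYP-D3(BJ)/def2-SVP; lower means more negative or less positive, and a lower member is named only where the two differ by more than 1.0 kcal/mol; both reaction energies are defined alike: the difference between the separate, relaxed molecules of the two sides, with the left-hand side subtracted.

Taken at B3LYP-D3(BJ)/def2-SVP, the reaction energy is -29.3 kcal/mol in the methoxymethyl member's case and -27.1 kcal/mol in the vinyl member's: the methoxymethyl member is lower in reaction energy by 2.2 kcal/mol.

The reaction energies at B3LYP-D3(BJ)/def2-TZVP are -21.0 kcal/mol (the methoxymethyl member) and -20.9 kcal/mol (the vinyl member): too close to call, the difference being 0.1 kcal/mol.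

On paper, the vinyl member's reaction forwards and the methoxymethyl member's backwards add up to an exchange, whose energy is the vinyl member's reaction energy less the methoxymethyl member's.

Between B3LYP-D3(BJ)/def2-SVP and B3LYP-D3(BJ)/def2-TZVP the shifts in reaction energy are +8.3 kcal/mol for the methoxymethyl member, +6.2 kcal/mol for the vinyl member; the difference was +2.2 kcal/mol and becomes +0.1 kcal/mol: a change of 2.1 kcal/mol.

Within the class (490 counted pairs from 505 reactions), the median sizes are 6.8 kcal/mol for the shift of a reaction energy and 0.4 kcal/mol for the change of a difference; in eight pairs out of ten the change stays at 0.9 kcal/mol or less; of 350 pairs with a lower member at B3LYP-D3(BJ)/def2-SVP, that member is still the lower at B3LYP-D3(BJ)/def2-TZVP in 299, the other one in 1, and the call is too close in 50; this pair was itself counted.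

Given a further pair from this class, the difference at B3LYP-D3(BJ)/def2-SVP is kept as the estimate at B3LYP-D3(BJ)/def2-TZVP, with 0.9 kcal/mol either way covering eight cases out of ten; the ranking is kept in 299 of 350 ranked pairs; the 0.4 kcal/mol of a difference compares with 6.8 kcal/mol for a reaction energy on its own: at least double; the counts compare one setting with the other and give no verdict on either level.

Held against that rule, this pair's difference changes by 2.1 kcal/mol, outside the rule's 0.9 kcal/mol; the methoxymethyl member lies lower at B3LYP-D3(BJ)/def2-SVP, while at B3LYP-D3(BJ)/def2-TZVP no lower member can be named.

How often such an estimate holds was counted on some computed cases of the class; for further cases it may hold less often.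

B3LYP-D3(BJ)/def2-TZVP puts the reaction energies too high: on the same geometries ωB97M-V/def2-TZVP gives -31.6 kcal/mol for the methoxymethyl member and -30.6 kcal/mol for the vinyl member.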